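The opening thought on seeing `CC(C)C[N:3](C)C.N#C[CH2:7][Br:8]>>CC(C)C[N+:3](C)(C)[CH2:7]C#N.[Br-:8]` is of an amine nitrogen, N3, that carries two methyl groups and an isobutyl group, and of a methylene carbon, C7, that stands between a cyano group and the bromine Br8. The step drawn here, read from left to right, is a Menshutkin reaction (an amine with an alkyl halide). Partner A is `CC(C)C[N:3](C)C`, which bears N3, and partner B is `N#C[CH2:7][Br:8]`, which bears C7 and Br8. Two bonds change in the drawn step: one forms between N3 and C7, and one breaks between C7 and Br8. N3 is neutral on the left and bears a formal positive charge on the right, while Br8 departs as bromide with a formal negative charge. The cyano group stays on C7 throughout, and the isobutyl group and both methyl groups stay on N3.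

The forecaster reasoned that the cyano group on C7 would withdraw electron density and make that carbon more electrophilic. It reasoned that the pi system of the cyano group could stabilise the loosened bonding at C7. The forecaster judged the lone pair on N3 to be fairly accessible because the isobutyl group branches only at its beta carbon. Bromide was thought to be a good leaving group, and the polar medium was thought to stabilise the charge separation along the path. The forecaster concluded that these groups should give a barrier below that of a simple primary alkyl bromide. For the geometry, the forecaster reasoned that charge separation should be only partly developed at the transition state. The forecaster pictured that transition state as central. It pictured the carbon-bromine bond as stretched and the nitrogen-carbon bond as still forming. The forecaster assumed a definite length for each of these two bonds.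

What does the calculation give? The path runs in one stage. Partner B enters with C7-Br8 at 1.99 Å at the reactant end of the path. The optimised geometry then has C7-Br8 at 2.39 Å at the transition state. The forecast of 2.52 Å for C7-Br8 was 0.13 Å too long, which counts as a hit. For the forming bond, the path offers N3-C7 at 1.51 Å at the product end of the path and N3-C7 at 2.26 Å at the transition state. The forecast of 2.08 Å for N3-C7 was 0.18 Å too short.

Which motion carries the structure across the top of the path? The optimised structure has a single imaginary frequency of 426i cm-1. N3-C7 makes up 56% of the stretching of the two forming and breaking bonds in the imaginary mode, while C7-Br8 makes up 44% of the stretching of the two forming and breaking bonds in the imaginary mode.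

How far have the two bonds come in electronic terms? Bond orders are Wiberg bond orders in the IAO basis, at B3LYP-D3(BJ)/ma-def2-SVP (with p functions on hydrogen). The computed structure carries an N3-C7 bond order of 0.30 at the transition state and a C7-Br8 bond order of 0.53. N3-C7 stands at 30% of its change in bond order, and C7-Br8 stands at 44% of its change in bond order. On average the two forming and breaking bonds stand at 37% of their change in bond order. The blind forecast that the transition state would be central does not hold: the transition state is early.

The frontier orbitals come next. Partner A has the HOMO of partner A at -5.6 eV at B3LYP-D3(BJ)/ma-def2-SVP (with p functions on hydrogen) and the LUMO of partner A at 0.2 eV at B3LYP-D3(BJ)/ma-def2-SVP (with p functions on hydrogen). Partner B has the HOMO of partner B at -8.3 eV at B3LYP-D3(BJ)/ma-def2-SVP (with p functions on hydrogen) and the LUMO of partner B at -1.8 eV at B3LYP-D3(BJ)/ma-def2-SVP (with p functions on hydrogen). Between the two possible pairings, the gap from the HOMO of partner B to the LUMO of partner A at B3LYP-D3(BJ)/ma-def2-SVP (with p functions on hydrogen), 8.5 eV, is larger than the gap from the HOMO of partner A to the LUMO of partner B at B3LYP-D3(BJ)/ma-def2-SVP (with p functions on hydrogen), 3.7 eV.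

Two energetic questions remain: what does it cost to bend the partners into their shapes at the top of the path, and what do they return once they meet? Unless something else is named, an energy here is an electronic energy at ωB97M-V/def2-TZVP on geometries from B3LYP-D3(BJ)/ma-def2-SVP (with p functions on hydrogen) in a conductor-like polarizable continuum model of acetonitrile, and a barrier is counted from the separated molecules; the geometries were optimised in that medium too. The electronic distortion energy of partner A at B3LYP-D3(BJ)/ma-def2-SVP (with p functions on hydrogen) in a conductor-like polarizable continuum model of acetonitrile, 2.8 kcal/mol, is smaller than that of partner B, 18.4 kcal/mol. Set against these costs is an electronic interaction energy of -17.6 kcal/mol between the two distorted partners at the transition state at B3LYP-D3(BJ)/ma-def2-SVP (with p functions on hydrogen) in a conductor-like polarizable continuum model of acetonitrile.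

How does the end of the path compare with its start? The calculation has a reaction energy in electronic energy between the separate, relaxed molecules of the two sides at ωB97M-V/def2-TZVP//B3LYP-D3(BJ)/ma-def2-SVP (with p functions on hydrogen) in a conductor-like polarizable continuum model of acetonitrile that comes to -19.5 kcal/mol.

How high is the climb between the two ends? Two figures speak to this. One is a 3.5 kcal/mol barrier in electronic energy above the separated molecules at B3LYP-D3(BJ)/ma-def2-SVP (with p functions on hydrogen) in a conductor-like polarizable continuum model of acetonitrile. The other is a 12.5 kcal/mol barrier in electronic energy above the separated molecules at ωB97M-V/def2-TZVP//B3LYP-D3(BJ)/ma-def2-SVP (with p functions on hydrogen) in a conductor-like polarizable continuum model of acetonitrile. The blind forecast of 21.0 kcal/mol for the barrier in electronic energy above the separated molecules at ωB97M-V/def2-TZVP//B3LYP-D3(BJ)/ma-def2-SVP (with p functions on hydrogen) in a conductor-like polarizable continuum model of acetonitrile was 8.5 kcal/mol too high.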